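What has to happen to the bonds in `O=[C:8](O)[NH:9][CH:1](O)[OH:5]>>[H]/[N:9]=[CH:1]\O.O=[C:8](O)[OH:5]`, and what barrier does a step like that carry?

The bond to make is C8-O5, the bonds to break are N9-C8 and C1-O5, and C1-N9 has to rise to a double bond. Steps of two public data sets, computed anew, with the same pattern of forming, breaking and order-changing bonds between the same elements make up its class.

Let us take the reactant atom by atom. It is one open chain, `O=[C:8](O)[NH:9][CH:1](O)[OH:5]`, with no ring anywhere in it. N9 stands between two carbons and carries one hydrogen. On one side is C8, the carbon of a carbamic acid group: besides N9 it carries a doubly bonded oxygen and a hydroxyl group. On the other side is C1, which carries one hydrogen and two hydroxyl groups, and O5 is the oxygen of one of those two. No atom carries a formal charge, in this molecule or in the two products.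

The change is a transfer of O5 from C1 to C8, and O5 keeps its hydrogen throughout. No hydrogen changes its atom anywhere in the step as drawn. N9 stays on C1 and parts from C8, and the one molecule comes apart into two. At the saddle point the reacting atoms form a ring of four atoms: C1, N9, C8 and O5, in that order.

C8 now carries three oxygens and no nitrogen: it is the carbon of carbonic acid, `O=C(O)O`. C1 and N9 are joined by a new double bond in formimidic acid, `[H]/[N:9]=[CH:1]\O`, where C1 bears one hydrogen and one hydroxyl group and N9 bears one hydrogen.

Gas phase, electronic energies, barriers from the minimum at the reactant end of the path; the geometries come from B3LYP-D3(BJ)/def2-SVP.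

From B3LYP/def2-SVP to B3LYP-D3(BJ)/def2-SVP this step's barrier goes from 62.8 kcal/mol to 62.2 kcal/mol: by -0.6 kcal/mol.

The class's own record, 143 steps computed alike: a median move of -0.3 kcal/mol, eight of ten from -1.0 kcal/mol to +0.3 kcal/mol: this step lies inside that span.

Between B3LYP/def2-SVP and B3LYP-D3(BJ)/def2-SVP the class's median move is small, -0.3 kcal/mol: on a next step of this class computed alike it is the allowance that counts: 0.7 kcal/mol around the barrier at B3LYP/def2-SVP with the median added, as in eight of ten or more of these steps.

This step's own sum, 62.5 kcal/mol, misses its barrier at B3LYP-D3(BJ)/def2-SVP by 0.3 kcal/mol: within the allowance; taken as it is, the barrier at B3LYP/def2-SVP misses that at B3LYP-D3(BJ)/def2-SVP by 0.6 kcal/mol; this step is one of the 143 steps counted.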